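One bond has to be made and one broken in `COC[C:9](C)=[O+:1][BH-:6](C)C>>COC[C@H:9](C)[O:1][B:6](C)C`. H6-C9 forms. B6-H6 breaks. In the same step C9-O1 drops to a single bond. As drawn, from left to right, this step is a hydride shift from boron to carbon in the Lewis adduct of a borane and a carbonyl compound.

The reactant, `COC[C:9](C)=[O+:1][BH-:6](C)C`, is one molecule, so the shift takes place inside it, with no second partner on either side of the arrow. In this reactant O1 stands between C9 and B6. C9 has three neighbours: O1, joined through a double bond, the carbon of a methyl group, and the methylene carbon of a methoxymethyl group, which in turn carries the ether oxygen. B6 has four neighbours: O1, H6 and the carbons of two methyl groups. As drawn, the formal charges are positive on O1 and negative on B6. Read along the chain, H6, B6, O1 and C9 are consecutive atoms, and the new bond joins the two ends of that chain.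

In the product, `COC[C@H:9](C)[O:1][B:6](C)C`, the former H6 is bonded to C9, which now carries four different groups: the former H6, O1, the methyl group and the methoxymethyl group. C9 is therefore a stereocentre, and the product is drawn as one of its two mirror forms. B6 keeps O1 and its two methyl groups and is left with three neighbours. O1 has two neighbours, C9 and B6. Neither O1 nor B6 carries a formal charge in the product. The B6-O1 link is drawn as a single bond on both sides of the arrow. The two methyl groups on B6, the methyl group on C9 and the methoxymethyl group all pass through the step with their own bonds as drawn in the reactant. The bond changes are thus confined to the four atoms H6, C9, O1 and B6.

How far a bond has come means the share that it has made of its change in Wiberg bond order between the path's two ends; energies are electronic, at B3LYP-D3(BJ)/def2-SVP, in the gas phase, counted from the minimum at the reactant end of the path. The barrier comes to 13.3 kcal/mol, the reaction energy to -40.7 kcal/mol. At the saddle point H6-C9 measures 1.96 Å (bond order 0.09) and B6-H6 measures 1.26 Å (bond order 0.81). There the two forming and breaking bonds have come 11% of their way on the mean; in its class, 180 steps computed alike, the median is 11% and eight of ten lie between 4% and 14%: this step lies inside that span. Up to a reaction energy of -37.6 kcal/mol, their median, these steps make up the more downhill half, with saddle points at a median of 12%; the other half at 9%: 3 points apart, the more downhill half the further along, but step by step the tie is weak (a correlation of -0.23 between reaction energy and progress; short of -0.50): in this class the two halves do not part clearly; this step is of the more downhill half. Beside two other classes computed alike, from the most downhill on, each with its median reaction energy and the median of how far the bonds have come at its saddle points: this step's class, 180 steps: -37.6 kcal/mol, 11%; a propargyl Claisen-type [3,3]-sigmatropic rearrangement to an allene, 190 steps: -24.2 kcal/mol, 38%; a sulfoxide syn elimination, 65 steps: +1.2 kcal/mol, 50%. A next step of this step's class has 7 points to allow for around the class's median: eight of ten or more of its steps keep within that. At the more reliable ωB97M-V/def2-TZVP the median reaction energy for the sulfoxide syn elimination would be about +10 kcal/mol in place of +1.2 kcal/mol.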